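`C[C:7]1(C)[C:2](N)=[N:6][C:5]1(C)N`

Let us put the bonds on the board. C5-C7 breaks, and that is the only bond that goes. Around it, C2-C7 rises to a double bond, C2-N6 drops to a single bond, and C5-N6 rises to a double bond. The whole step is `C[C:7]1(C)[C:2](N)=[N:6][C:5]1(C)N>>C[C:7](C)=[C:2](N)/[N:6]=[C:5](\C)N`.

Now the groups. The reactant `C[C:5]1(N)[N:6]=[C:2](N)[C:7]1(C)C` is a ring of four atoms: C7, C2, N6 and C5. C7 carries two methyl groups. C2 carries an amino group and is drawn with a double bond to N6. C5 carries a methyl group and an amino group. When the ring bond between C5 and C7 is gone, what remains is an open chain, `C[C:7](C)=[C:2](N)/[N:6]=[C:5](\C)N`, with a carbon-carbon double bond at one side of N6 and a carbon-nitrogen double bond at the other. All four changing bonds lie in the ring itself, so the reacting atoms at the saddle point form a ring of four.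

What do we want to know about that saddle point? How wide has the ring opened between C5 and C7? How much of that bond remains? Have the three bonds around it shifted along with it? And does charge build up on the two carbons that part?

On the opening, the calculation gives a C5-C7 distance of 2.20 Å at the transition state. For what follows, charges are IAO charges and bond orders are Wiberg bond orders in the IAO basis, at B3LYP-D3(BJ)/def2-SVP on the data set's geometries. The calculation finds C5-C7 with a bond order of 0.40 at the transition state, and on its share of the change, C5-C7 has made 57% of its change in bond order. The other three ring bonds come out as C2-C7 with a bond order of 1.20, C2-N6 with a bond order of 1.45 and C5-N6 with a bond order of 1.19.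

Next the two parting carbons. The calculation puts a charge of -0.15 e on C7 and a charge of 0.29 e on C5. C5 is the carbon that holds an amino group and is bonded to N6; C7 is the one with the two methyl groups.

Does the saddle point look like the ring or like the chain? By the calculation, this is a central transition state.

Only now do we ask for energies, and here we fix our convention: energies are given in electronic energy at B3LYP-D3/TZVP in the gas phase, unless something else is named, and a barrier is counted from the reactant as the data set optimised it on its own. The RGD1 data set gives the energies, at B3LYP-D3/TZVP; ours, on the set's geometries, are the bond orders and charges, at B3LYP-D3(BJ)/def2-SVP; the set assigned the saddle point to this reaction with a trained classifier, and it reports no path followed from it at a DFT level. The data set lists this step in the opposite direction: the side told here as the reactant is the one that it lists as the product, and the barrier told here is counted from the data set's own energies of the saddle point and of that side.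

How high is the climb for opening the ring? The calculation gives a barrier in electronic energy at B3LYP-D3/TZVP in the gas phase (above the reactant as the data set optimised it on its own) that comes to 22.9 kcal/mol. How do ring and chain compare? The calculation gives a -8.2 kcal/mol reaction energy in electronic energy at B3LYP-D3/TZVP in the gas phase (between the molecules of the two sides, each as the data set optimised it on its own). And for the way back, closing the chain to the ring, the calculation gives a reverse barrier in electronic energy at B3LYP-D3/TZVP in the gas phase (above the product as the data set optimised it on its own) that comes to 31.0 kcal/mol.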